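`C[C:2](=[O:5])[SiH2:4]c1ccc([N+](=O)[O-])cc1`

Which bonds have to be made and broken among Si4, C2 and O5 in `C[C:2](=[O:5])[SiH2:4]c1ccc([N+](=O)[O-])cc1>>C[C:2][O:5][SiH2:4]c1ccc([N+](=O)[O-])cc1`? The step drawn here, read from left to right, is a 1,2-shift of silicon from carbon to oxygen in an acylsilane. Si4-O5 is the bond to be made, Si4-C2 is the bond to be broken, and C2-O5 drops to a single bond.

Take the reactant, `C[C:2](=[O:5])[SiH2:4]c1ccc([N+](=O)[O-])cc1`, atom by atom. What does C2 carry? It has three neighbours: a methyl group, O5 through a double bond, and Si4 through a single bond. So C2 is the carbonyl carbon of the acyl group, and silicon stands directly on it. What does O5 carry? Nothing beyond C2: it is a terminal oxygen. And Si4? It has four single bonds: two to hydrogen, one to C2, and one to a carbon of a benzene ring. That six-membered ring is an aryl group on silicon, and it bears a nitro group in the para position to Si4, drawn with a positive formal charge on nitrogen and a negative formal charge on one of its two oxygens. The ring, the nitro group and the methyl group stay as drawn on both sides of the arrow.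

Now the product, `C[C:2][O:5][SiH2:4]c1ccc([N+](=O)[O-])cc1`. What is new in it? The new Si4-O5 single bond makes O5 the bridge between C2 and Si4. C2 bears its methyl group and O5, and that is all: two bonds, with no hydrogen and no third neighbour drawn. Si4 bears its two hydrogens and the aryl ring, with O5 in the place of C2.

The geometries come from B3LYP-D3(BJ)/def2-SVP; the barriers, electronic energies in the gas phase, count from the reactant at its lowest located minimum. At B3LYP/def2-SVP this step's barrier is 34.2 kcal/mol, at B3LYP-D3(BJ)/def2-SVP 34.8 kcal/mol: a move by +0.6 kcal/mol. Eight of ten of the 41 steps of its class computed alike show a move between +0.5 kcal/mol and +2.1 kcal/mol, with a median of +1.4 kcal/mol: this step lies inside that span. The barrier at B3LYP/def2-SVP with the class's median added came within 0.9 kcal/mol of the barrier at B3LYP-D3(BJ)/def2-SVP in eight of ten or more of these steps: allow for as much on a next step of the class. This step's own sum, 35.6 kcal/mol, misses its barrier at B3LYP-D3(BJ)/def2-SVP by 0.8 kcal/mol: within the allowance; with nothing added the two barriers lie 0.6 kcal/mol apart; this step is one of the 41 steps counted. B3LYP-D3(BJ)/def2-SVP puts this step's barrier too high: on the same geometries ωB97M-V/def2-TZVP gives 26.9 kcal/mol.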